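Student: How high does the barrier come out when `[H]/N=C(CO)\C(C)=C/C` splits off methanol, and what does the saddle point look like?

Tutor: Let me begin with a forecaster who saw only the drawn structures. The forecaster thought of a fragmentation through a ring of six atoms. The forecaster reasoned that the cumulated product would sit high in energy, and it reasoned that the new bonds would only partly repay the two single bonds given up. From this the forecaster concluded that the transition state should be late, with much of the cleavage done. The forecaster judged that a methylene carbon would be a poor acceptor of hydrogen beside a heteroatom, and it thought that the hydroxyl group would help the charge building up there only somewhat. The forecaster held that the methyl hydrogen would not be acidic and that the neighbouring double bond would assist it moderately. On the geometry, the forecaster expected a stretched bond from the methyl carbon to the hydrogen, and it expected a carbon-carbon bond drawn out beyond a single bond but still interacting.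

Now the structures themselves. The labelled reaction is `[H]/N=[C:2](\[C:8](C)=[CH:4]/[CH3:3])[CH2:6]O>>O[CH3:6].C[C:8](=[C:2]=N)[CH:4]=[CH2:3]`. Between reactant and products, C3-H3 breaks, C6-C2 breaks and C6-H3 forms. The atoms H3, C3, C4, C8, C2 and C6 make up the ring of six. The products are `CO` and `C=CC(C)=C=N`.

What does the ring look like at the saddle point? The calculation gives lengths of 1.49 Å for C6-H3 and 1.30 Å for C3-H3 and 2.45 Å for C6-C2 at the transition state. For the bookkeeping of bonds you need one convention: the charges are IAO charges and the bond orders are of Wiberg's kind, in the IAO basis, at B3LYP-D3(BJ)/def2-SVP on the data set's geometries. On how far each has come: C6-H3 has made 39% of its change in bond order at the transition state, and C3-H3 has made 42% of its change in bond order. For the carbon-carbon bond the calculation finds that C6-C2 has made 70% of its change in bond order. Over the whole set, the three forming and breaking bonds have made 51% of their change in bond order on average. The calculation also gives a synchronicity of 0.81 at the transition state. The three bonds of the carbon chain in the ring have bond orders of their own. There the calculation gives a bond order of 1.30 for C3-C4 at the transition state, a bond order of 1.44 for C8-C4 and a bond order of 1.36 for C2-C8.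

Next the energies, and a word on how they are counted: unless something else is named, an energy here is an electronic energy at B3LYP-D3/TZVP in the gas phase, and a barrier is counted from the reactant as the data set optimised it on its own. The energies are the RGD1 data set's own, at B3LYP-D3/TZVP; the set assigned the saddle point to this reaction with a trained classifier and reports no path followed from it at a DFT level; bond orders and charges are ours, at B3LYP-D3(BJ)/def2-SVP on the data set's geometries. For the climb the calculation gives a barrier of 86.8 kcal/mol in electronic energy at B3LYP-D3/TZVP in the gas phase (above the reactant as the data set optimised it on its own). Between the two sides it gives a reaction energy of 31.2 kcal/mol in electronic energy at B3LYP-D3/TZVP in the gas phase (between the molecules of the two sides, each as the data set optimised it on its own). For the back reaction it gives a reverse barrier of 55.6 kcal/mol in electronic energy at B3LYP-D3/TZVP in the gas phase (above the separate products, each as the data set optimised it on its own).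

That leaves the verdicts, item by item. On the height: the blind forecast of 50.0 kcal/mol for the barrier in electronic energy at B3LYP-D3/TZVP in the gas phase (above the reactant as the data set optimised it on its own) came out 36.8 kcal/mol too low. On the place of the saddle point: the blind forecast that the transition state would be late does not hold: the saddle point is central. On the bond to hydrogen that breaks: the blind forecast of 1.42 Å for C3-H3 at the transition state came out 0.12 Å too long, which counts as a hit. On the carbon-carbon bond: the forecast of 2.15 Å for C6-C2 came out 0.30 Å too short.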